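Before anything is claimed, what does the drawing itself say? The reaction as drawn is `O=[C:6]1[CH2:1][C@:7](C2CC2)(C(F)(F)F)[O:5]1>>O=[C:6]=[O:5].FC(F)(F)[C:7](C1CC1)=[CH2:1]`. The reactant `O=[C:6]1[CH2:1][C@:7](C2CC2)(C(F)(F)F)[O:5]1` holds a four-membered ring. Around that ring run C6, C1, C7 and O5, in that order, and O5 closes back onto C6. C6 carries the carbonyl oxygen outside the ring, so it is the carbon of the lactone's ester group. C1, next to it, is a methylene group. C7 has no hydrogen at all: it bears a cyclopropyl group and a trifluoromethyl group, and the drawing marks it as a stereocentre. As drawn, from left to right, this step is a loss of carbon dioxide from a beta-lactone ([2+2] cycloreversion to an alkene).

Which bonds have to change can be read off as well. Two ring bonds must break, C1-C6 and C7-O5. The products are `O=[C:6]=[O:5]` and `[CH2:1]=[C:7](C1CC1)C(F)(F)F`. O5-C6 rises to a double bond in the carbon dioxide, beside the carbonyl oxygen that was there all along. C1-C7 rises to a double bond in the alkene, where C7 still holds the cyclopropyl and trifluoromethyl groups and C1 is the methylene end.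

So the drawing tells what goes in and what comes out. It leaves the route open, and a sceptic wants these things settled. How high does the path go? Where on it does the transition state lie? And do C1-C6 and C7-O5 change together or one after the other?

Any answer is worth only as much as its terms, so those come next. The level is B3LYP-D3(BJ)/def2-SVP in the gas phase and the energies are given in electronic energy, unless something else is named; a barrier is counted from the minimum at the reactant end of the path. Charges are IAO charges and bond orders are Wiberg bond orders in the IAO basis.

With the terms fixed, what is there to look at on the way up? The two ring bonds that must break: one at the carbonyl carbon C6, the other at C7, the carbon with the two substituents. Their lengths and bond orders are the evidence, and the energy beside them says what the molecule has paid by then. In the calculation, 25% into the stretch of the path in which the bonds change, the electronic energy at B3LYP-D3(BJ)/def2-SVP in the gas phase stands at 22.6 kcal/mol above the minimum at the reactant end of the path; C1-C6 is 1.55 Å long (bond order 0.89), C7-O5 is 1.91 Å long (0.61).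

The question of sequence needs the course of both bonds across the whole stretch. Along the path C7-O5 changes before C1-C6. Each bond can be pinned to a mark on that stretch: C7-O5 reaches half of its change at 39% of the stretch of the path in which the bonds change, and C1-C6 reaches half of its change at 62% of that stretch. Is there a stop between those two marks, an intermediate at which the molecule rests? The path has a single stage.

That leaves the top of the path. Where is it? The transition state comes at 57% of the stretch of the path in which the bonds change. And what does that position mean for the bonds? Judged by how far the bond changes have come, the transition state is late. Which of the two is further along up there? At the transition state, C7-O5 is further along than C1-C6.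

How much does it cost to reach that top? The calculation finds a barrier in electronic energy above the minimum at the reactant end of the path at B3LYP-D3(BJ)/def2-SVP in the gas phase that comes to 36.2 kcal/mol. Beside it stands a barrier in electronic energy above the minimum at the reactant end of the path at ωB97M-V/def2-TZVP//B3LYP-D3(BJ)/def2-SVP in the gas phase that comes to 42.2 kcal/mol.

One more place is worth checking, on the far side of the top: the same two bonds, to see how much of each remains toward the close of the stretch. Here, 99% into the stretch of the path in which the bonds change, the electronic energy at B3LYP-D3(BJ)/def2-SVP in the gas phase stands at 10.9 kcal/mol above the minimum at the reactant end of the path; C1-C6 is 2.25 Å long (bond order 0.08), C7-O5 is 2.39 Å long (0.02). The point at 99% of that stretch is not the path's end: its energy stands 24.3 kcal/mol above the minimum at the product end of the path. For the whole step there is a reaction energy in electronic energy between the minima at the two ends of the path at B3LYP-D3(BJ)/def2-SVP in the gas phase that comes to -13.4 kcal/mol.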